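`COC(=O)[CH:6]=[N+:8]=[N-:2].CC(C)(C)C[C:1]#[CH:7]`

Start with the ring of five atoms in which the bonds change: C6, N8, N2, C7 and C1. Three of them come from one molecule and two from the other, so write both partners down. The reaction as drawn is `COC(=O)[CH:6]=[N+:8]=[N-:2].CC(C)(C)C[C:1]#[CH:7]>>COC(=O)[C@H:6]1[N:8]=[N:2][CH:7]=[C:1]1CC(C)(C)C`. The step drawn here, read from left to right, is a 1,3-dipolar cycloaddition of a diazo compound to an alkyne.

Take the left-hand partner, the diazo compound. You can see that C6 carries a hydrogen and the methyl ester group, and that a double bond joins it to N8. A second double bond joins N8 to N2. N8 bears the formal plus charge and N2 the formal minus charge, so the chain C6, N8, N2 supplies three atoms of the ring. Now the alkyne. C7 is its terminal carbon and carries a hydrogen. C1 is joined to C7 by the triple bond and carries the other substituent, a methylene group bonded to a tert-butyl group. These two carbons supply the remaining two ring atoms.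

Now read the right-hand side. C6-C1 forms and N2-C7 forms, and these two new bonds close the ring. C6 is now a ring carbon bonded to N8, C1, the ester carbon and its hydrogen. C6-N8 drops to a single bond. C1-C7 is drawn triple on the left and double on the right. N8 and N2 carry no formal charge in the ring.

To follow the path, you need two conventions. Here the level is B3LYP-D3(BJ)/def2-SVP in the gas phase, energies are told in electronic energy and a barrier is measured from the complex of the two partners, save where something else is named. Also, the bond orders are of Wiberg's kind, in the IAO basis and the charges are IAO charges.

Where does the transition state lie? The transition state is reached at 35% of the stretch of the path in which the bonds change. Look at C6-C1 and N2-C7 at that point. 35% into the stretch of the path in which the bonds change, the electronic energy at B3LYP-D3(BJ)/def2-SVP in the gas phase stands at 22.7 kcal/mol above the complex of the two partners; C6-C1 is 2.27 Å long (bond order 0.29), N2-C7 is 2.18 Å long (0.32).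

How high is the climb? The calculation gives a 22.7 kcal/mol barrier at B3LYP-D3(BJ)/def2-SVP in the gas phase, in electronic energy, above the complex of the two partners. Beside it stands a 25.5 kcal/mol barrier at ωB97M-V/def2-TZVP//B3LYP-D3(BJ)/def2-SVP in the gas phase, in electronic energy, above the complex of the two partners.

How far have the two forming bonds come at the transition state? Early or late is judged here by the bond orders: on average the two forming bonds have come 29% of their way at the transition state (early under 40%, late over 60%), which makes it early; the place on the way, in per cent of the stretch, is a second measure. The path has a single stage.

Now stay with the same two labels, C6-C1 and N2-C7, and move on along the stretch. 99% into the stretch of the path in which the bonds change, the electronic energy at B3LYP-D3(BJ)/def2-SVP in the gas phase stands at 29.6 kcal/mol below the complex of the two partners; C6-C1 is 1.57 Å long (bond order 0.95), N2-C7 is 1.53 Å long (1.03). From the point at 99% of that stretch the energy has 8.1 kcal/mol yet to fall to the minimum at the product end of the path. The step has a reaction energy of -37.7 kcal/mol at B3LYP-D3(BJ)/def2-SVP in the gas phase, in electronic energy, between the minima at the two ends of the path.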